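`Cl[C:2]1=[CH:13][CH2:4][CH2:9][CH:3]=[CH:12]1.CN1C(=O)[CH:5]=[CH:10]C1=O`

Which of H4-C5, H9-C10, H4-C4 and C9-H9 are made, and which are broken, in `Cl[C:2]1=[CH:13][CH2:4][CH2:9][CH:3]=[CH:12]1.CN1C(=O)[CH:5]=[CH:10]C1=O>>Cl[c:2]1[cH:13][cH:4][cH:9][cH:3][cH:12]1.CN1C(=O)[CH2:5][CH2:10]C1=O`?

As drawn, from left to right, this step is a transfer of two hydrogens from a dihydroarene to an alkene, drawn as one step.

H4-C5 and H9-C10 form; H4-C4 and C9-H9 break. H4 passes from C4 to C5, and H9 passes from C9 to C10.

What gives up these hydrogens? The molecule `Cl[C:2]1=[CH:13][CH2:4][CH2:9][CH:3]=[CH:12]1` is a six-membered carbon ring. Its double bonds are C2-C13 and C3-C12, joined through the single bond C12-C2. C2 carries the chlorine, and C13, C12 and C3 carry one hydrogen each. C4 and C9 are neighbouring methylene carbons, bonded to each other. Each bears two hydrogens: C4 gives up H4 and C9 gives up H9, and the other hydrogen stays on each carbon.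

What takes them up? The molecule `CN1C(=O)[CH:5]=[CH:10]C1=O` is N-methylmaleimide, a five-membered ring of four carbons and one nitrogen. The nitrogen bears a methyl group and stands between two carbonyl carbons. C5 and C10 are the other two ring atoms, joined by the ring's double bond. Each bears one hydrogen and is bonded to one carbonyl carbon.

What happens to the remaining ring bonds? C5-C10 drops to a single bond. In the six-membered ring, C4-C9, C4-C13, C9-C3 and C12-C2 gain double-bond character, and C2-C13 and C3-C12 are drawn as double bonds on the left side alone.

What is new on the right side? Chlorobenzene, `Cl[c:2]1[cH:13][cH:4][cH:9][cH:3][cH:12]1`, has a benzene ring in which C4 and C9 each bear one hydrogen. N-methylsuccinimide, `CN1C(=O)[CH2:5][CH2:10]C1=O`, has C5 and C10 as methylene carbons.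

Geometries from B3LYP-D3(BJ)/def2-SVP; on them electronic energies in the gas phase, barriers from the separated molecules.

Between B3LYP/def2-SVP and B3LYP-D3(BJ)/def2-SVP this step's barrier moves by -11.4 kcal/mol: from 25.9 kcal/mol to 14.5 kcal/mol.

Over 33 steps of the class, computed alike, that change has a median of -8.2 kcal/mol; its middle eight tenths run from -10.6 kcal/mol to -5.1 kcal/mol: this step lies under the lower end of that span.

For a next step of this class computed alike: add the class's median to the barrier at B3LYP/def2-SVP and allow for 3.1 kcal/mol: in eight of ten or more of these steps the sum lay that near the barrier at B3LYP-D3(BJ)/def2-SVP.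

For this step the sum did not come within the allowance: 17.7 kcal/mol, 3.2 kcal/mol from its barrier at B3LYP-D3(BJ)/def2-SVP; without the median added the miss is 11.4 kcal/mol; this step is one of the 33 steps counted. B3LYP-D3(BJ)/def2-SVP puts this step's barrier too low: on the same geometries ωB97M-V/def2-TZVP gives 26.6 kcal/mol.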